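Which groups sit on or next to the reacting atoms of `C[C:3]([CH3:10])=[CH:8][C-:9](C)[N+:7]#[C:2]c1cccc(C#N)c1>>C[C:3](=[CH2:10])/[CH:8]=[C:9](C)\[N:7]=[CH:2]\c1cccc(C#N)c1`? C2 carries a phenyl group with a cyano group meta to the point of attachment, and it is bonded to N7 and to no hydrogen. C10 is the carbon of a methyl group on C3, and C3 bears a second methyl group. C8, the neighbour of C3, bears one hydrogen. C9 bears a methyl group and the formal negative charge. N7, which stands between C9 and C2, bears the formal positive charge.

The step drawn here, read from left to right, is a [1,6] shift of hydrogen from a methyl group, cis to the dipole on the far carbon of the vinyl group, to the nitrile carbon of a C-vinyl nitrile ylide, giving a 2-azatriene.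

Which bonds to hydrogen change? H10 passes from C10 to C2: the H10-C10 bond breaks and the H10-C2 bond forms.

What becomes of the atoms between those two ends? C10-C3 rises to a double bond, and C10 becomes a methylene end. C3-C8 drops to a single bond. C8-C9 rises to a double bond. The carbon-nitrogen triple bond of the ylide unit is drawn as a double bond in the product.

What is the product, as drawn? It is a neutral molecule with no formal charge on any atom. C10, C3, C8, C9, N7 and C2 make up an open chain in which three double bonds alternate with two single bonds. The chain's end carbon C2 now bears the former H10 and the phenyl group.

A barrier is counted from the reactant at its lowest located minimum; nothing was optimised in a solvent model: the gas-phase geometries are kept, and the energy in such a model is computed on them as they are; all barriers rest on electronic energies from B3LYP-D3(BJ)/def2-SVP. This step's barrier stands at 10.6 kcal/mol in the gas phase and at 12.0 kcal/mol in a conductor-like polarizable continuum model of acetonitrile, a shift of +1.4 kcal/mol with the change of medium. Among the steps counted for the class, 166 in all, the median of the shifts is +1.2 kcal/mol, and +0.8 kcal/mol to +1.5 kcal/mol is the span of eight in ten; this step, itself counted, lies within that span. Turning to a further step of this class, to get the barrier in the conductor-like model of acetonitrile, add 1.2 kcal/mol to the one in the gas phase; the margin that goes with the estimate is 0.4 kcal/mol, the span's greatest distance from the median; what the margin covers is the shift's spread among the counted steps, not a model's error. Carried out on this step, the rule gives 10.6 kcal/mol plus 1.2 kcal/mol, that is 11.8 kcal/mol; in the conductor-like model of acetonitrile the calculation finds 12.0 kcal/mol, and that leaves 0.2 kcal/mol, inside the margin; with nothing added the gap would be 1.4 kcal/mol.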